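Let us look at the groups on the reacting atoms in `CC1(C)CC(=O)[N-:7][N+:3]1=[CH2:8].C[N:1]=[CH2:2]>>CC1(C)CC(=O)[N:7]2[N:3]1[CH2:8][CH2:2][N:1]2C`. A carbonyl group sits on N7, which bears the formal negative charge. Its neighbour N3 bears the formal positive charge, a double bond to the methylene carbon C8, and a ring carbon with two methyl groups on it. In the other molecule, a methyl group sits on N1, and C2 is a methylene end with a double bond to N1. Let us give the two molecules their names: partner A is `[CH2:8]=[N+:3]1[N-:7]C(=O)CC1(C)C`, which bears N3, N7 and C8, and partner B is `[CH2:2]=[N:1]C`, which bears N1 and C2. As drawn, from left to right, this step is a 1,3-dipolar cycloaddition of an azomethine imine to an imine. This way round is one of two ways in which these two partners could add; calculation alone does not settle which way such partners take in an experiment.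

Now the bookkeeping on the board. Two bonds have to form, C8-C2 and N7-N1. C8-N3 drops to a single bond, and C2-N1 drops to a single bond. In the product, two five-membered rings share the N3-N7 bond. That leaves us with open questions. How long are the new bonds at the saddle point? Where does the saddle point lie between the two ends? Which partner gives up charge? What does the bending cost, and how high is the barrier?

Let us take the lengths. This is the exo transition state, and its reacting atoms form a ring of five atoms. The calculation finds 1.95 Å for C8-C2 and 2.25 Å for N7-N1 at the transition state. We set beside them a C8-C2 distance of 1.55 Å at the product end of the path and an N7-N1 distance of 1.39 Å.

The charges are IAO charges and the bond orders are of Wiberg's kind, in the IAO basis, at B3LYP-D3(BJ)/def2-SVP. Which of the two new bonds has come further? We read a bond order of 0.54 for C8-C2 at the transition state and a bond order of 0.29 for N7-N1. C8-C2 has covered 54% of the way to its product bond order, and N7-N1 has covered 28% of the way to its product bond order. C8-C2 is further along than N7-N1 at the transition state. The bonds of the old framework carry a bond order of 1.27 for C8-N3 at the transition state, a bond order of 1.46 for C2-N1 and a bond order of 1.26 for N3-N7. Where does that put the saddle point on the path? The transition state is central, and along the path the bonds change in one stage.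

Now the charge: which way does it go? Partner A has given up 0.09 e of charge at the transition state, and partner B has taken up 0.09 e of charge at the transition state.

We turn to energies. Unless something else is named, an energy here is a free energy (low modes after Grimme, 1 M) at ωB97M-V/def2-TZVP on geometries from B3LYP-D3(BJ)/def2-SVP in the gas phase and a barrier is counted from the complex of the two partners. How high is the step? The calculation gives a barrier of 26.2 kcal/mol above the complex of the two partners, in free energy (low modes after Grimme, 1 M) at ωB97M-V/def2-TZVP//B3LYP-D3(BJ)/def2-SVP in the gas phase. What does bending each partner cost in electronic energy? The 17.8 kcal/mol of electronic energy to distort partner A, the 13.4 kcal/mol of electronic energy to distort partner B and the electronic interaction energy of -21.5 kcal/mol between them add up to the barrier of 9.7 kcal/mol in electronic energy above the separated molecules at B3LYP-D3(BJ)/def2-SVP in the gas phase. And where does the step end? We arrive at a reaction energy that comes to -5.0 kcal/mol between the minima at the two ends of the path, in free energy (low modes after Grimme, 1 M) at ωB97M-V/def2-TZVP//B3LYP-D3(BJ)/def2-SVP in the gas phase.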